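Take the step `COC/[CH:5]=[N+:1]1/CCC(=O)[N-:2]1.N#CC[N:9]=[CH2:6]>>COC[C@@H:5]1[N:1]2CCC(=O)[N:2]2[CH2:6][N:9]1CC#N` and begin with the bonds. Two bonds have to be made: C5-N9 forms, and N2-C6 forms. C5-N1 drops to a single bond, and so does N9-C6. Now read the left side with care. N1 carries a formal positive charge, N2 carries a formal negative charge, and these two nitrogens are bonded to each other inside a ring. C5 bears the methoxymethyl group, and N9 bears the cyanomethyl group. On the right side, C5, N1, N2, C6 and N9 make up a new ring. What stays untouched? The carbonyl group and the cyano group look the same on both sides.

The step drawn here, read from left to right, is a 1,3-dipolar cycloaddition of an azomethine imine to an imine. The transition state of this path has the exo shape.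

So you have one saddle point. How high is it? Counted from where? And does its number stay put when you change the method, or when you put a solvent around the molecules? Take these questions one at a time.

Fix the convention now: energies are given in electronic energy at ωB97M-V/def2-TZVP//B3LYP-D3(BJ)/def2-SVP in the gas phase and a barrier is counted from the separated molecules, unless something else is named. In the calculation, the step has a barrier that comes to 12.6 kcal/mol above the separated molecules, in electronic energy at ωB97M-V/def2-TZVP//B3LYP-D3(BJ)/def2-SVP in the gas phase.

Now, where does the count start? Two partners can sit apart, or they can sit in the complex that they form. Take that complex as the zero, and the same saddle point carries a barrier that comes to 22.0 kcal/mol above the complex of the two partners, in electronic energy at ωB97M-V/def2-TZVP//B3LYP-D3(BJ)/def2-SVP in the gas phase. Notice that you are still looking at one structure at the top of the path. How far apart do the two zeros lie? Counted from the complex of the two partners the barrier in electronic energy at B3LYP-D3(BJ)/def2-SVP in the gas phase is 12.0 kcal/mol higher than counted from the separated molecules. Keep basis-set superposition in mind: with a double-zeta basis, partners that sit close use each other's basis functions, so the complex and the saddle point both come out a few kcal/mol too low relative to the separated molecules.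

Hold on to the structures and change the method alone. What happens then? Keeping the structures of the saddle point and of the minima on both sides as B3LYP-D3(BJ)/def2-SVP gave them, the barrier in electronic energy above the separated molecules in the gas phase is 8.5 kcal/mol at B3LYP-D3(BJ)/def2-SVP, 8.7 kcal/mol at B3LYP-D3(BJ)/6-31G(d), 14.4 kcal/mol at B3LYP-D3(BJ)/def2-TZVP, 15.0 kcal/mol at ωB97X-D/def2-TZVP and 12.6 kcal/mol at ωB97M-V/def2-TZVP.

Now set these against the method that made the geometries. What does a second basis set do on the same functional? In electronic energy in the gas phase, the change from B3LYP-D3(BJ)/def2-SVP to B3LYP-D3(BJ)/6-31G(d)//B3LYP-D3(BJ)/def2-SVP moves the barrier, counted from the separated molecules, by 0.2 kcal/mol: the two values count as about the same. Try a third basis set. In electronic energy in the gas phase, the change from B3LYP-D3(BJ)/def2-SVP to B3LYP-D3(BJ)/def2-TZVP//B3LYP-D3(BJ)/def2-SVP raises the barrier, counted from the separated molecules, by 5.9 kcal/mol. Now swap the functional as well. In electronic energy in the gas phase, the change from B3LYP-D3(BJ)/def2-SVP to ωB97X-D/def2-TZVP//B3LYP-D3(BJ)/def2-SVP raises the barrier, counted from the separated molecules, by 6.5 kcal/mol.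

Last comes the surrounding medium. You wrap the molecules in a continuum, one solvent with two models. The barrier, counted from the separated molecules, rises by 6.2 kcal/mol on the way from the gas phase into a conductor-like polarizable continuum model of acetonitrile, at B3LYP-D3(BJ)/def2-SVP, in electronic energy. The barrier, counted from the separated molecules, rises by 4.8 kcal/mol on the way from the gas phase into the SMD (solvation model based on density) continuum model of acetonitrile, at B3LYP-D3(BJ)/def2-SVP, in electronic energy. Next comes a second solvent, again with two models. The barrier, counted from the separated molecules, rises by 3.2 kcal/mol on the way from the gas phase into a conductor-like polarizable continuum model of toluene, at B3LYP-D3(BJ)/def2-SVP, in electronic energy. The barrier, counted from the separated molecules, rises by 2.1 kcal/mol on the way from the gas phase into the SMD (solvation model based on density) continuum model of toluene, at B3LYP-D3(BJ)/def2-SVP, in electronic energy.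

Where does the step lead? The path closes with a reaction energy of -19.5 kcal/mol between the minima at the two ends of the path, in electronic energy at B3LYP-D3(BJ)/def2-SVP in the gas phase. The calculation also finds a reaction energy of -22.7 kcal/mol between the minima at the two ends of the path, in electronic energy at ωB97M-V/def2-TZVP//B3LYP-D3(BJ)/def2-SVP in the gas phase.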